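`O=[N+]([O-])[C:4]1=[CH:8][C@H:1]2O[C@@H:5]1[CH:6]=[CH:9]2>>O=[N+]([O-])[C:4]#[CH:8].o1[cH:1][cH:9][cH:6][cH:5]1`

`Fc1cc(F)cc([C:4]2=[CH:8][C@@H:1]3O[C@H:5]2[CH:6]=[CH:9]3)c1>>Fc1cc(F)cc([C:4]#[CH:8])c1.o1[cH:1][cH:9][cH:6][cH:5]1`

The two reactions shown share their class: either one, taken from left to right as drawn, is a retro-Diels-Alder loss of an alkyne from a 7-oxanorbornadiene to a furan.

The single change between the two structures is the group on C4: a nitro group in the nitro member, a 3,5-difluorophenyl group in the 3,5-difluorophenyl member. The nitro group is bound to C4 through its nitrogen, the 3,5-difluorophenyl group through a ring carbon. The left-hand side of each reaction is one bicyclic molecule, a six-membered carbon ring spanned by a bridge of one oxygen atom. That oxygen links C1 and C5, one double bond joins C4 and C8, and another joins C6 and C9. The right-hand side of each reaction is two molecules, a terminal alkyne and furan. Furan is a five-membered ring of four carbons and one oxygen. In both members, the C1-C8 and C5-C4 bonds are gone on the right-hand side. No two atoms are bonded on the right that are unbonded on the left. Between atoms already joined, C4-C8 rises to a triple bond, C1-C9 and C6-C5 rise to double bonds, and C9-C6 drops to a single bond. The changed group sits directly on C4, an atom whose bonds change. On the left-hand side, that atom is one end of the C5-C4 bond that is lost; on the right-hand side, it is one end of the alkyne. The furan carries no part of the group and is the same molecule in both reactions.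

The structures of reactants and products were optimised once, in the gas phase, and both media use them; a difference of 1.0 kcal/mol or less is too close to call; above that, the lower reaction energy is the more negative or less positive one; both reaction energies are defined alike: the difference between the separate, relaxed molecules of the two sides, with the left-hand side subtracted; what is compared throughout is the electronic reaction energy at B3LYP-D3(BJ)/def2-SVP. For the reaction energy in the gas phase the calculation returns 28.7 kcal/mol for the nitro member and 13.0 kcal/mol for the 3,5-difluorophenyl member; the difference comes to 15.7 kcal/mol, and the lower value belongs to the 3,5-difluorophenyl member. In a conductor-like polarizable continuum model of acetonitrile the nitro member shows a reaction energy of 29.2 kcal/mol, the 3,5-difluorophenyl member one of 13.2 kcal/mol: the 3,5-difluorophenyl member is lower in reaction energy by 16.0 kcal/mol. On paper, the 3,5-difluorophenyl member's reaction forwards and the nitro member's backwards add up to an exchange, whose energy is the 3,5-difluorophenyl member's reaction energy less the nitro member's. The step from the gas phase to the conductor-like model of acetonitrile changes the reaction energy of the nitro member by +0.5 kcal/mol and that of the 3,5-difluorophenyl member by +0.2 kcal/mol; with its sign, the difference is -15.7 kcal/mol before and -16.0 kcal/mol after the change, 0.3 kcal/mol apart. In this class, where 202 pairs of 157 reactions are counted, this change of medium shifts a reaction energy by 1.0 kcal/mol and the difference within a pair by 0.4 kcal/mol, median sizes; in eight pairs out of ten the difference changes by at most 0.8 kcal/mol; a lower member is named in the gas phase in 108 pairs; in the conductor-like model of acetonitrile that member stays lower in 99, gives way in none, and the call is too close in 9; this pair was itself counted. If a further pair from the class is to be judged, estimate the difference in the conductor-like model of acetonitrile by the one in the gas phase; eight times out of ten the two lie within 0.8 kcal/mol; the ranking is kept in 99 of 108 ranked pairs; single reaction energies are shifted at least twice as much, 1.0 kcal/mol against 0.4 kcal/mol in the median; the accuracy of the continuum model is not what these counts test. In this pair the difference changes by 0.3 kcal/mol, within the rule's 0.8 kcal/mol; the 3,5-difluorophenyl member stays the lower member, in the gas phase and in the conductor-like model of acetonitrile.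

How often such an estimate holds was counted on some computed cases of the class; for further cases it may hold less often.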